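Take the drawing as it stands: `C[CH:3]=[N+:6]=[N-:2].CN(C)[C:1]#[C:7]C>>CN(C)[C:1]1=[C:7](C)[C@@H:3](C)[N:6]=[N:2]1`. As drawn, from left to right, this step is a 1,3-dipolar cycloaddition of a diazo compound to an alkyne. Partner A is `C[CH:3]=[N+:6]=[N-:2]`, which bears N2, C3 and N6, and partner B is `C[C:7]#[C:1]N(C)C`, which bears C1 and C7.

On partner B, C1 carries the dimethylamino group and C7 carries a methyl group. On partner A, C3 carries a methyl group and one hydrogen, N6 stands in the middle of the chain, and N2 is the terminal nitrogen, bonded only to N6. Two new bonds form, C3-C7 and N2-C1, and a five-membered ring closes. C3-N6 drops to a single bond. C7-C1 is triple in partner B and double in the product. Which partner gives electrons to the other? How far have the new bonds come at the top of the climb, and how high is that top?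

Take the electrons next. The gap from the HOMO of partner B to the LUMO of partner A at B3LYP-D3(BJ)/def2-SVP, 4.0 eV, is smaller than the gap from the HOMO of partner A to the LUMO of partner B at B3LYP-D3(BJ)/def2-SVP, 7.2 eV. Charges are IAO charges and bond orders are Wiberg bond orders in the IAO basis, at B3LYP-D3(BJ)/def2-SVP. At the top of the climb, partner A holds a net charge of 0.02 e on partner A at the transition state, and partner B holds a net charge of -0.02 e on partner B at the transition state.

Now the geometry. The optimised saddle structure has C3-C7 at 2.24 Å and N2-C1 at 2.45 Å at the transition state. Set those distances beside C3-C7 measuring 1.50 Å at the product end of the path and N2-C1 measuring 1.43 Å.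

How far have the bonds changed? The new bonds show a bond order of 0.30 for C3-C7 at the transition state and a bond order of 0.21 for N2-C1. Among the bonds already present, the same structure has a bond order of 1.31 for C3-N6, a bond order of 2.42 for C7-C1 and a bond order of 2.23 for N6-N2. C3-C7 has covered 30% of the way to its product bond order, and N2-C1 has covered 20% of the way to its product bond order. The two forming bonds have made 25% of their change in bond order on average, and the saddle point is early. Along the path the bonds change in one stage, and the calculation has a synchronicity of 0.80 at the transition state.

Now the height of the climb. What follows is electronic energy at ωB97M-V/def2-TZVP on geometries from B3LYP-D3(BJ)/def2-SVP in the gas phase, with each barrier counted from the complex of the two partners, wherever nothing else is named. The calculation puts this step at a barrier that comes to 22.8 kcal/mol above the complex of the two partners, in electronic energy at ωB97M-V/def2-TZVP//B3LYP-D3(BJ)/def2-SVP in the gas phase. And where does the step end? The closed ring comes in at a reaction energy of -57.5 kcal/mol between the minima at the two ends of the path, in electronic energy at ωB97M-V/def2-TZVP//B3LYP-D3(BJ)/def2-SVP in the gas phase.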